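The reactant `O=CC1CC1` is a three-membered carbon ring that bears an aldehyde group. With labels it reads `C1[CH2:6][CH:7]1[CH:4]=[O:3]`. The ring carbon C7 holds the carbonyl carbon C4, which is double-bonded to O3 and carries the hydrogen H4. Next to C7 in the ring stands C6, and C6 carries the hydrogen H6. The remaining ring carbon is a methylene group and takes no part.

What has to happen for the three products `[CH:7]1=[CH:6]C1`, `[H][H]` and `[C-:4]#[O+:3]` to appear? Three bonds break: C4-H4 breaks, C6-H6 breaks, and C4-C7 breaks. One bond forms: H4-H6 is the new bond of the hydrogen molecule. C7-C6 rises to a double bond inside the carbon ring, and the carbonyl fragment leaves as carbon monoxide. The whole change is `C1[CH2:6][CH:7]1[CH:4]=[O:3]>>C1[CH:6]=[CH:7]1.[H][H].[O+:3]#[C-:4]`.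

Which atoms are tied to one another at the saddle point? Of the six named atoms, five form a ring there: C6, H6, H4, C4 and C7. The bond from O3 to C4 also changes and lies outside that ring.

How is the energy of this step counted? Throughout, energies are given in electronic energy at B3LYP-D3(BJ)/def2-SVP in the gas phase, unless something else is named, and a barrier is counted from the minimum at the reactant end of the path. The saddle point and the minima on both sides of it were optimised at that level, and each other level is a single point on those structures.

How high is the barrier at the geometry's own level, and where does the path end? The calculation finds a 93.6 kcal/mol barrier in electronic energy above the minimum at the reactant end of the path at B3LYP-D3(BJ)/def2-SVP in the gas phase. For the whole step it yields a reaction energy of 72.4 kcal/mol in electronic energy between the minima at the two ends of the path at B3LYP-D3(BJ)/def2-SVP in the gas phase.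

What does the next level say of the same step? The climb comes out as a 94.6 kcal/mol barrier in electronic energy above the minimum at the reactant end of the path at M06-2X/def2-TZVP//B3LYP-D3(BJ)/def2-SVP in the gas phase. Alongside it stands a reaction energy of 65.5 kcal/mol in electronic energy between the minima at the two ends of the path at M06-2X/def2-TZVP//B3LYP-D3(BJ)/def2-SVP in the gas phase.

And the third level? Here the computed values are a 95.7 kcal/mol barrier in electronic energy above the minimum at the reactant end of the path at ωB97M-V/def2-TZVP//B3LYP-D3(BJ)/def2-SVP in the gas phase and a reaction energy of 66.0 kcal/mol in electronic energy between the minima at the two ends of the path at ωB97M-V/def2-TZVP//B3LYP-D3(BJ)/def2-SVP in the gas phase.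

How large is the shift of the barrier against the geometry's own level? For this saddle point, set against B3LYP-D3(BJ)/def2-SVP, ωB97M-V/def2-TZVP//B3LYP-D3(BJ)/def2-SVP raises the barrier, counted from the minimum at the reactant end of the path, by 2.1 kcal/mol, both in electronic energy in the gas phase.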